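The bonds that have to be made and broken are named by the atom labels of the reaction as drawn: `[F:2][C:3][F:1].CC(C)(c1cccc(C#N)c1)[C:9]#[CH:6]>>CC(C)(c1cccc(C#N)c1)[C:9]1=[CH:6][C@@:3]1([F:2])[F:1]`. As drawn, from left to right, this step is an addition of a singlet carbene to an alkyne (a cyclopropene forms). Two bonds have to be made, C3-C6 and C3-C9, and no bond is broken outright. C6-C9 is a triple bond in the alkyne and a double bond in the product. F2-C3 and C3-F1 are drawn as single bonds on both sides of the arrow. The carbene is difluorocarbene, `[F:2][C:3][F:1]`: a neutral carbon, C3, bonded to the two fluorines F1 and F2 and to no other atom. The alkyne is `[CH:6]#[C:9]C(C)(C)c1cccc(C#N)c1`, with its triple bond at the end of the chain. C6 is the terminal carbon and bears one hydrogen. C9 bears a quaternary carbon, and that carbon carries two methyl groups and a benzene ring. The ring has a cyano group meta to the quaternary carbon. The two ends of the triple bond therefore differ as drawn, with a hydrogen at C6 and a quaternary carbon at C9. Neither reactant has a formal charge on any atom. The cyano group, the benzene ring and the methyl groups hold none of the bonds that change. The product, `CC(C)([C:9]1=[CH:6][C:3]1([F:2])[F:1])c1cccc(C#N)c1`, contains one new ring, and that ring is three-membered. In it C3 bears F1 and F2, C6 keeps its hydrogen and C9 keeps the quaternary carbon. Counted from the separated molecules: electronic energies, gas phase, geometries from B3LYP-D3(BJ)/def2-SVP throughout. This step's barrier reads 8.7 kcal/mol at B3LYP/def2-SVP and 3.8 kcal/mol at B3LYP-D3(BJ)/def2-SVP, a move by -4.9 kcal/mol. Its class, 30 steps computed alike, has a median of -4.9 kcal/mol for that change, with eight of ten from -5.3 kcal/mol to -4.3 kcal/mol: this step lies inside that span. What to allow for on a next step of this class computed alike: 0.6 kcal/mol around the barrier at B3LYP/def2-SVP with the class's median added, as in eight of ten or more of these steps. For this step too the sum came within the allowance: 3.8 kcal/mol, 0.0 kcal/mol from its barrier at B3LYP-D3(BJ)/def2-SVP; without the median added the miss is 4.9 kcal/mol; this step is itself among the 30 steps counted.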